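Let us begin with what the forecaster has in front of it, which is what we have on the board: the two structures, the bonds that change, the level and the medium. What it lacks is any number from the calculation, and for the moment we work from the drawing alone. We write the reaction as drawn: `COC(=O)[c:6]1c(=O)o[cH:1][cH:3][cH:4]1.C[C:5](Br)=[CH2:7]>>COC(=O)[C@@:6]12C(=O)O[C@@H:1]([CH:3]=[CH:4]1)[C@:5](C)(Br)[CH2:7]2`. As drawn, from left to right, this step is a Diels-Alder reaction of a 2-pyrone with an alkene. Partner A is `COC(=O)[c:6]1[cH:4][cH:3][cH:1]oc1=O`, which bears C1, C3, C4 and C6, and partner B is `[CH2:7]=[C:5](C)Br`, which bears C5 and C7.

Let us walk round the structures. Partner A is a six-membered ring with one ring oxygen. The lactone carbonyl carbon stands between that oxygen and C6, and C6 also bears the ester group. On the other side of the ring oxygen we find C1, and from C1 the ring runs through C3 and C4 back to C6. In partner B, C5 bears the methyl group and the bromine, and C7 is a methylene end. Two bonds form, C6-C7 and C1-C5. They tie the methylene end to the ester-bearing carbon, and the bromine-bearing carbon to the carbon beside the ring oxygen. In the product C1 and C6 are the two bridgeheads, and C3 and C4 are joined by a double bond.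

Now the forecaster's reasoning. The forecaster reasoned that the pyrone ring would have to be disrupted on the way up. It reasoned that the alkene would bring only weak activation. It expected an entropic cost to come on top of both. The forecaster argued, mistakenly, that the conjugated ester would make C6 the more electrophilic end of the diene, when that end is in fact the far carbon, C1. It reasoned that C7 would be the more nucleophilic end of the alkene. On the forecaster's premises, the C6-C7 bond should then lead and reach a short distance at the transition state. C1-C5 should lag at a long separation because of the load at C5. The forecaster concluded that the transition state would be central.

We open the calculation with the geometry. The saddle point has a single imaginary frequency of 514i cm-1. We take the bond at the ester-bearing carbon. In the optimised structure we find a C6-C7 distance of 2.23 Å at the transition state, and the forecast of 2.12 Å for C6-C7 was 0.11 Å too short, which counts as a hit. The bond at the carbon beside the ring oxygen is the next one on the board. There the calculation has a C1-C5 distance of 2.17 Å, and the forecast of 2.62 Å for C1-C5 was 0.45 Å too long. For scale we set beside these a C6-C7 distance of 1.56 Å at the product end of the path and a C1-C5 distance of 1.55 Å. The motion at the saddle point deserves a look as well: C6-C7 makes up 36% of the stretching of the two forming bonds in the imaginary mode, and C1-C5 makes up 64% of the stretching of the two forming bonds in the imaginary mode.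

How far have the bonds come? We need a definition to ask that: bond orders are Wiberg bond orders in the IAO basis and charges are IAO charges, at B3LYP-D3(BJ)/def2-SVP. The bond order of C6-C7 at the transition state, 0.37, and that of C1-C5, 0.39, are about the same. On the scale of the whole path, C6-C7 stands at 39% of its change in bond order at the transition state, and C1-C5 stands at 41% of its change in bond order. On average the two forming bonds stand at 40% of their change in bond order, with a synchronicity of 0.98 at the transition state. C1-C5 and C6-C7 are about equally far along at the transition state. The blind forecast that the transition state would be central holds: the saddle point is central. In the ring of partner A the saddle point shows a bond order of 1.52 for C4-C3 at the transition state, a bond order of 1.30 for C6-C4 and a bond order of 1.32 for C3-C1. The alkene of partner B stands at a bond order of 1.45 for C7-C5.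

That leaves the height of the climb. What follows is free energy (harmonic, 1 atm) at ωB97M-V/def2-TZVP on geometries from B3LYP-D3(BJ)/def2-SVP in the gas phase wherever nothing else is named, with each barrier counted from the separated molecules. Reaching the saddle geometry asks each partner to distort. The electronic distortion energy of partner A at B3LYP-D3(BJ)/def2-SVP in the gas phase, 22.9 kcal/mol, is larger than that of partner B, 15.2 kcal/mol. The 22.9 kcal/mol of electronic energy to distort partner A, the 15.2 kcal/mol of electronic energy to distort partner B and the electronic interaction energy of -19.5 kcal/mol between them add up to the barrier of 18.6 kcal/mol in electronic energy above the separated molecules at B3LYP-D3(BJ)/def2-SVP in the gas phase. The frontier orbitals offer a further view of the two partners as they meet: the gap from the HOMO of partner A to the LUMO of partner B at B3LYP-D3(BJ)/def2-SVP, 6.8 eV, is larger than the gap from the HOMO of partner B to the LUMO of partner A at B3LYP-D3(BJ)/def2-SVP, 4.4 eV. The step as a whole comes to a reaction energy of -10.9 kcal/mol in free energy (harmonic, 1 atm) between the separate, relaxed molecules of the two sides at ωB97M-V/def2-TZVP//B3LYP-D3(BJ)/def2-SVP in the gas phase. Last comes the free-energy height, where the calculation gives a barrier of 38.6 kcal/mol in free energy (harmonic, 1 atm) above the separated molecules at ωB97M-V/def2-TZVP//B3LYP-D3(BJ)/def2-SVP in the gas phase. The blind forecast of 29.0 kcal/mol for the barrier in free energy (harmonic, 1 atm) above the separated molecules at ωB97M-V/def2-TZVP//B3LYP-D3(BJ)/def2-SVP in the gas phase was 9.6 kcal/mol too low.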